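`C=CC[N+:5](=[CH2:4])[O-:7].COC(=O)O[CH:9]=[CH2:6]>>C=CC[N:5]1[CH2:4][C@@H:9](OC(=O)OC)[CH2:6][O:7]1`

`C=CC[N+:5](=[CH2:4])[O-:7].C1CC1[CH:9]=[CH2:6]>>C=CC[N:5]1[CH2:4][C@H:9](C2CC2)[CH2:6][O:7]1`

The two reactions shown share their class: either one, taken from left to right as drawn, is a 1,3-dipolar cycloaddition of a nitrone to an alkene.

Both reactions start from the same nitrone on the left-hand side: N5 carries the allyl group, a double bond to the methylene carbon C4, and the oxygen O7, with a formal plus on N5 and a formal minus on O7. Beside it stands an alkene with one substituent, with C9 as the substituted carbon and C6 as the bare methylene end. On the right-hand side of each reaction there is one molecule, a saturated five-membered ring running N5, C4, C9, C6, O7 and back to N5. Two new bonds appear in it: C4-C9 forms and O7-C6 forms. C4-N5 drops to a single bond, C9-C6 drops to a single bond, and both formal charges are gone. The one group that is changed stands on C9. In the methoxycarbonyloxy member it is a methoxycarbonyloxy group, joined to the alkene carbon C9 through an oxygen atom; in the cyclopropyl member it is a cyclopropyl ring, joined to C9 through a ring carbon. On the right-hand side the group stands on C9 as a ring carbon bonded to C4 and C6. On both sides of the arrow, it sits directly on an atom whose bonds change.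

One definition serves both members: right-hand side less left-hand side, taken between the separate, relaxed molecules of the two sides; a difference of 1.0 kcal/mol or less is too close to call; above that, the lower reaction energy is the more negative or less positive one; the reaction energies compared are electronic ones, for the gas phase; structures are not part of the comparison: reactants and products are those optimised at B3LYP-D3(BJ)/def2-SVP for both levels.

For the reaction energy at B3LYP-D3(BJ)/def2-SVP the calculation returns -33.0 kcal/mol for the methoxycarbonyloxy member and -29.3 kcal/mol for the cyclopropyl member, so that the methoxycarbonyloxy member lies 3.7 kcal/mol lower.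

At B3LYP-D3(BJ)/def2-TZVP the reaction energy of the methoxycarbonyloxy member is -25.8 kcal/mol and that of the cyclopropyl member -22.6 kcal/mol; the methoxycarbonyloxy member's reaction energy is the lower of the two, by 3.2 kcal/mol.

Subtracting the methoxycarbonyloxy member's reaction energy from the cyclopropyl member's gives the energy of a formal exchange: the cyclopropyl member's reaction forwards, the methoxycarbonyloxy member's backwards.

On going from B3LYP-D3(BJ)/def2-SVP to B3LYP-D3(BJ)/def2-TZVP the reaction energy of the methoxycarbonyloxy member shifts by +7.2 kcal/mol, the one of the cyclopropyl member by +6.7 kcal/mol; the difference was +3.7 kcal/mol and becomes +3.2 kcal/mol: a change of 0.5 kcal/mol.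

The count for this class covers 542 pairs built from 654 reactions: a pair's difference changes by a median of 0.6 kcal/mol, against 7.4 kcal/mol for a reaction energy alone, both as sizes; in eight pairs out of ten the change is 1.2 kcal/mol or less; 389 pairs can be ranked at B3LYP-D3(BJ)/def2-SVP, and at B3LYP-D3(BJ)/def2-TZVP the ranking is unchanged in 358, reversed in none and lost, as too close, in 31; the pairs counted for the class include this pair.

Looking ahead to the next pair of this class, the difference at B3LYP-D3(BJ)/def2-SVP serves as the estimate at B3LYP-D3(BJ)/def2-TZVP, to within 1.2 kcal/mol eight times out of ten; the lower member stays the lower in 358 of 389 pairs that can be ranked; single reaction energies are shifted at least twice as much, 7.4 kcal/mol against 0.6 kcal/mol in the median; agreement between the two settings is counted; the accuracy of either level is a separate matter.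

This pair: a change of 0.5 kcal/mol in the difference, within the 1.2 kcal/mol that covers eight pairs in ten; and the methoxycarbonyloxy member keeps the lower reaction energy from B3LYP-D3(BJ)/def2-SVP to B3LYP-D3(BJ)/def2-TZVP.

How often such an estimate holds was counted on some computed cases of the class; for further cases it may hold less often.

B3LYP-D3(BJ)/def2-TZVP puts the reaction energies too high: on the same geometries ωB97M-V/def2-TZVP gives -36.5 kcal/mol for the methoxycarbonyloxy member and -33.3 kcal/mol for the cyclopropyl member.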